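`C[SiH:1](C)[CH2:7]/[CH:3]=[CH:2]/c1ccc(Br)cc1>>C[SiH:1](C)[C@@H:2](c1ccc(Br)cc1)[CH:3]=[CH2:7]`

`CC(C)C/[CH:2]=[CH:3]/[CH2:7][SiH:1](C)C>>CC(C)C[C@H:2]([CH:3]=[CH2:7])[SiH:1](C)C`

The pair shown is made of two reactions of a single class: from left to right as drawn, a 1,3-silyl shift of an allylsilane each time.

The 4-bromophenyl member and the isobutyl member share one silicon atom, Si1, which bears two methyl groups and one hydrogen on both sides of the arrow, and the three-carbon chain C7, C3, C2. On the left-hand side of each reaction stands the allylsilane: Si1 is bonded to the methylene carbon C7, and C3 and C2 are joined by a double bond. On the right-hand side stands its isomer: Si1 is bonded to C2, and C7 is a terminal methylene end doubly bonded to C3. Si1-C2 forms, and Si1-C7 breaks. C7-C3 rises to a double bond, and C3-C2 drops to a single bond. The one group changed is the substituent on C2: in the 4-bromophenyl member a benzene ring with bromine opposite its point of attachment, in the isobutyl member a chain joined through its methylene carbon. On both sides of each reaction this group sits directly on C2, an atom whose bonds change. On the left-hand side, C3 and C7 lie between C2 and Si1. On the right-hand side, the group and Si1 share C2, which also carries C3 and one hydrogen.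

Lower means more negative or less positive, and a lower member is named only where the two differ by more than 1.0 kcal/mol; the reaction energies compared come from the single level B3LYP-D3(BJ)/def2-SVP, for the gas phase; the four numbers rest on the structures optimised at B3LYP-D3(BJ)/def2-SVP, on which the harmonic frequencies are computed at the same level; both reaction energies are defined alike: the difference between the reactant and the product, each at its lowest located minimum, with the left-hand side subtracted; zero-point correction means adding, for each molecule, the energy that its harmonic vibrations keep at absolute zero.

In electronic energy the reaction energy of the 4-bromophenyl member is 5.5 kcal/mol and that of the isobutyl member 3.2 kcal/mol; the two differ by 2.3 kcal/mol, with the isobutyl member the lower.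

In the zero-point-corrected energy, 5.3 kcal/mol is computed as the reaction energy of the 4-bromophenyl member, 3.4 kcal/mol as that of the isobutyl member; the two differ by 1.9 kcal/mol, with the isobutyl member the lower.

The difference, the isobutyl member's reaction energy less the 4-bromophenyl member's, is itself a reaction energy: that of a formal exchange, the isobutyl member's reaction run forwards and the 4-bromophenyl member's run backwards.

From electronic energy to the zero-point-corrected energy, -0.2 kcal/mol is the shift of the 4-bromophenyl member's reaction energy and +0.2 kcal/mol that of the isobutyl member's; the difference reads -2.3 kcal/mol in electronic energy and -1.9 kcal/mol in the zero-point-corrected energy and so changes by 0.4 kcal/mol.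

For this class the count runs over 241 pairs, which draw on 183 reactions: 0.2 kcal/mol is the median size of a difference's change, 0.2 kcal/mol that of a reaction energy's shift; in eight pairs out of ten the change is 0.3 kcal/mol or less; a lower member is named in electronic energy in 133 pairs; in the zero-point-corrected energy that member stays lower in 120, gives way in none, and the call is too close in 13; that count includes this pair.

In the case of one more pair from this class, the difference in electronic energy is kept as the estimate in the zero-point-corrected energy, with 0.3 kcal/mol either way covering eight cases out of ten; the ranking is kept in 120 of 133 ranked pairs; here the difference is no steadier than a single reaction energy, whose median shift is 0.2 kcal/mol against 0.2 kcal/mol; the counts compare one setting with the other and give no verdict on the harmonic treatment.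

This pair: a change of 0.4 kcal/mol in the difference, outside the 0.3 kcal/mol that covers eight pairs in ten; the isobutyl member stays the lower member, in electronic energy and in the zero-point-corrected energy.

How often such an estimate holds was counted on some computed cases of the class; for further cases it may hold less often.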